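The 4-bromophenyl member: `CC(C)(c1ccc(Br)cc1)[C:5]#[CH:4].C[S:3][OH:6]>>CC(C)(c1ccc(Br)cc1)[C:5](=[CH2:4])[S@:3](C)=[O:6]`. The ethyl member: `CCC(C)(C)[C:5]#[CH:4].C[S:3][OH:6]>>CCC(C)(C)[C:5](=[CH2:4])[S@:3](C)=[O:6]`. Taken from left to right as drawn, each of the two reactions is a syn addition of a sulfenic acid to an alkyne over five centres, giving the vinyl sulfoxide.

The same sulfenic acid stands on the left-hand side of the 4-bromophenyl member and of the ethyl member: S3 carries a methyl group and is bonded to O6, and O6 carries H6. Its partner in each reaction is a terminal alkyne. C4 is the hydrogen-bearing end of the C4-C5 triple bond, and C5 is bonded to a quaternary carbon that carries two methyl groups. The right-hand side of each reaction holds one molecule, a vinyl sulfoxide, in which C5 carries S3 and C4 is a methylene end that has taken up H6. C4-H6 and C5-S3 are new bonds, and O6-H6 is lost. C4-C5 is triple on the left-hand side and double on the right-hand side, and the sulfur-oxygen bond is single on the left-hand side and double on the right-hand side. The one group changed is the third substituent on the quaternary carbon: a 4-bromophenyl group in the 4-bromophenyl member, an ethyl group in the ethyl member. On both sides of each reaction this group is separated from C5 by the quaternary carbon, and it stands on no atom whose bonds change and next to none.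

Structures are not part of the comparison: reactants and products are those of B3LYP-D3(BJ)/def2-SVP, and so are the harmonic frequencies; lower means more negative or less positive, and a lower member is named only where the two differ by more than 1.0 kcal/mol; one definition serves both members: right-hand side less left-hand side, taken between the separate, relaxed molecules of the two sides; the four reaction energies are computed at B3LYP-D3(BJ)/def2-SVP for the gas phase; each free energy is that of ideal gases at 1 atm and 298.15 K; a product that is one molecule has less free motion than the two reactants had, and only the free energy counts that loss of entropy. In electronic energy, -27.1 kcal/mol is computed as the reaction energy of the 4-bromophenyl member, -24.9 kcal/mol as that of the ethyl member, so that the 4-bromophenyl member lies 2.2 kcal/mol lower. In free energy the reaction energy of the 4-bromophenyl member is -10.7 kcal/mol and that of the ethyl member -8.9 kcal/mol: a difference of 1.8 kcal/mol, and the 4-bromophenyl member lies lower. The difference, the ethyl member's reaction energy less the 4-bromophenyl member's, is what a formal exchange would cost or give: the ethyl member's reaction forwards together with the 4-bromophenyl member's backwards. As the kind of energy changes, the 4-bromophenyl member's reaction energy shifts by +16.4 kcal/mol, the ethyl member's by +16.0 kcal/mol; with its sign, the difference is +2.2 kcal/mol before and +1.8 kcal/mol after the change, 0.4 kcal/mol apart. Within the class (279 counted pairs from 200 reactions), a reaction energy shifts by 14.5 kcal/mol in the median, a difference by 0.4 kcal/mol (sizes only); eight in ten differences change by 0.7 kcal/mol at most; a lower member is named in electronic energy in 191 pairs; in free energy that member stays lower in 178, gives way in none, and the call is too close in 13; this pair was itself counted for the class. On a further pair from this class, no correction is applied: the difference in electronic energy is taken over in free energy, and eight times out of ten that misses by 0.7 kcal/mol or less; of the 191 ranked pairs the ranking survives in 178; a difference changes by 0.4 kcal/mol in the median, a reaction energy on its own shifts by 14.5 kcal/mol: at least twice as much; the accuracy of the harmonic treatment is not what these counts test. Held against that rule, this pair's difference changes by 0.4 kcal/mol, within the rule's 0.7 kcal/mol; and the 4-bromophenyl member keeps the lower reaction energy from electronic energy to free energy.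

How often such an estimate holds was counted on some computed cases of the class; for further cases it may hold less often.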